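`[BH3-:4][NH3+:7].CC(C)/[CH:3]=[N:2]/C`

An isopropyl group sits on the imine carbon C3 and a methyl group on the imine nitrogen N2 in the reaction `[BH3-:4][NH3+:7].CC(C)/[CH:3]=[N:2]/C>>[BH2:4][NH2:7].CC(C)[CH2:3][NH:2]C`. The step drawn here, read from left to right, is a transfer of two hydrogens from an amine borane to an imine. The amine borane `[BH3-:4][NH3+:7]` bears three hydrogens on boron B4 and three on nitrogen N7, with a formal negative charge on B4 and a formal positive charge on N7. The imine `C/[N:2]=[CH:3]/C(C)C` has a double bond between C3 and N2, and C3 carries one hydrogen. The product side holds `[BH2:4][NH2:7]`, in which B4 and N7 each bear two hydrogens and carry no formal charge, and the secondary amine `C[NH:2][CH2:3]C(C)C`. New on the product side are H7-N2 and H4-C3. Gone are H7-N7 and B4-H4. H7 is thus a hydrogen of the nitrogen end of the amine borane, and H4 a hydrogen of its boron end. C3-N2 drops to a single bond. C3 ends as a methylene carbon and N2 as the nitrogen of the secondary amine. The class is one in which two molecules become two others; energies, geometries and harmonic frequencies alike come from B3LYP-D3(BJ)/def2-SVP, gas phase; each reaction energy is the difference between the separate, relaxed molecules of the two sides: what the product side has, less what the reactant side has. In electronic energy the reaction energy is -26.9 kcal/mol, with zero-point energy -25.1 kcal/mol: this step's correction comes to +1.8 kcal/mol. Zero-point energy is what vibrations hold even at absolute zero: the correction is the product side's zero-point energy less the reactant side's. For the 2,071 computed steps of whatever class in which two molecules become two others, the largest with 23 non-hydrogen atoms, the median of the corrections is +1.2 kcal/mol and four in five fall between -0.2 kcal/mol and +1.8 kcal/mol; so a step of no known class is estimated by its electronic reaction energy plus 1.2 kcal/mol, with 1.4 kcal/mol as the margin. A step run backwards has the opposite correction, though, so that estimate holds only for steps like those counted. The 127 steps counted for this class have their median correction at +1.7 kcal/mol, and four in five of the corrections lie between +1.3 kcal/mol and +2.1 kcal/mol; this step lies inside that range. For a further step of the class: add 1.7 kcal/mol to its electronic reaction energy to obtain the one with zero-point energy; margin 0.4 kcal/mol, that range's farthest reach from its median; it is the correction's spread that the margin measures: how accurate the reaction energy is at this level is another matter. On this step the coarser rule gives -25.7 kcal/mol against -25.1 kcal/mol computed: 0.6 kcal/mol apart, inside the coarser rule's margin of 1.4 kcal/mol. With the class's median instead, -26.9 kcal/mol plus 1.7 kcal/mol makes -25.2 kcal/mol, 0.1 kcal/mol away from the computed -25.1 kcal/mol, inside the class's margin of 0.4 kcal/mol; the nearer estimate is the class's.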